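Notes to self, from the drawing alone. One molecule, `C[N-:7][N+:8]#[C:2]C(F)(F)F`, is a chain of three reacting atoms: N7 carries a methyl group and the formal minus charge, N8 carries the formal plus charge, and C2, triple-bonded to N8, bears a trifluoromethyl group. The other, `C[C:3](c1ccoc1)=[O:4]`, is a ketone: its carbonyl carbon C3 bears a methyl group and a furan ring, joined through one of the ring carbons, and O4 is the carbonyl oxygen. The product as drawn is `C[N:7]1[N:8]=[C:2](C(F)(F)F)[O:4][C@@:3]1(C)c1ccoc1`. As drawn, from left to right, this step is a 1,3-dipolar cycloaddition of a nitrile imine to a carbonyl group.

Two bonds form. C2-O4 joins the carbon bearing the trifluoromethyl group to the carbonyl oxygen, and N7-C3 joins the methylated nitrogen to the carbonyl carbon. O4-C3 drops to a single bond. C2-N8 is drawn triple on the left and double on the right. N7, N8, C2, O4 and C3 make up a five-membered ring in the product. In that product N7 has three neighbours: its methyl carbon, N8 and C3. C2 also has three: N8, O4 and the trifluoromethyl carbon. Both formal charges are gone from the drawing. C3 becomes a stereocentre, drawn with one defined configuration.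

A solvent model enters by single points alone, on the geometries optimised in the gas phase; all barriers rest on electronic energies from B3LYP-D3(BJ)/def2-SVP; the zero of every barrier is the separated molecules. This step's barrier stands at 4.9 kcal/mol in the gas phase and at 8.6 kcal/mol in a conductor-like polarizable continuum model of acetonitrile, a shift of +3.7 kcal/mol with the change of medium. Among the steps counted for the class, 54 in all, the shift of the barrier has +2.9 kcal/mol as its median and +1.8 kcal/mol to +4.0 kcal/mol as the span of eight in ten; this step belongs to those counted and lies within that span. For a further step that belongs to this class, the barrier in the conductor-like model of acetonitrile is estimated as the one in the gas phase plus 2.9 kcal/mol; that estimate has a margin of 1.1 kcal/mol (so far does the span reach from its median); the margin is on the shift alone, not on how true the continuum model is. With this step's own numbers the rule reads 4.9 kcal/mol plus 2.9 kcal/mol, or 7.8 kcal/mol, beside 8.6 kcal/mol computed in the conductor-like model of acetonitrile; the gap, 0.8 kcal/mol, lies inside the margin; the barrier in the gas phase, left as it is, lies 3.7 kcal/mol from the value computed in the conductor-like model of acetonitrile.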